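How far does the barrier of this step depend on the kind of calculation, and what do I allow for on the next step of its class?

Let us take it from the groups on the reacting atoms, as drawn: `COC(=O)c1ccc([C:6]#[N+:4][N-:5][CH:1]=[CH2:2])cc1>>COC(=O)c1ccc([C:6]2=[N:4][N:5]=[CH:1][CH2:2]2)cc1`.

The step drawn here, read from left to right, is a 1,5-electrocyclisation of an N-vinyl nitrile imine.

Start at one end of the reactant. C6 carries a benzene ring, and on that ring the ester group stands para to C6. C6 is joined by a triple bond to N4, and N4 bears a formal positive charge. N4 is bonded to N5, which bears a formal negative charge and carries no hydrogen. N5 is bonded to C1, the vinyl carbon with one hydrogen. C1 is joined by a double bond to C2, the methylene end of the vinyl group, with two hydrogens. The reactant is thus an open chain of five atoms, C6, N4, N5, C1 and C2, and the aryl group stands on one end of it while the other end is bare of substituents. The benzene ring is the one ring in the molecule as drawn.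

Now read across the arrow. The two ends of the chain meet: C6-C2 forms. C1-C2 drops to a single bond, and N5-C1 rises to a double bond. C6-N4, drawn as a triple bond in the reactant, is a double bond in the product. What is new in the product is a five-membered ring, free of formal charges, in which C6 still bears the aryl group and C2 is a ring methylene group.

Counted from the reactant at its lowest located minimum: electronic energies, gas phase, geometries from B3LYP-D3(BJ)/def2-SVP throughout.

At B3LYP-D3(BJ)/def2-SVP this step's barrier is 18.4 kcal/mol, at ωB97M-V/def2-TZVP 13.9 kcal/mol: a move by -4.5 kcal/mol.

That move has a median of -3.3 kcal/mol in its class (99 steps computed alike) and runs from -4.6 kcal/mol to -2.9 kcal/mol in eight of ten: this step lies inside that span.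

Add the class's median to a barrier at B3LYP-D3(BJ)/def2-SVP: in eight of ten or more of these steps the sum lay within 1.3 kcal/mol of the barrier at ωB97M-V/def2-TZVP; on a next step of the class allow for as much.

This step's own sum, 15.1 kcal/mol, misses its barrier at ωB97M-V/def2-TZVP by 1.2 kcal/mol: within the allowance; without the median added the miss is 4.5 kcal/mol; this step is one of the 99 steps counted.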